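`O=[C:8]1[CH2:7][C:9](F)(F)[CH2:2]1>>O=[C:8]=[CH2:7].F[C:9](F)=[CH2:2]`

`O=[C:8]1[CH2:7][C:9](C2CC2)(C2CC2)[CH2:2]1>>O=[C:8]=[CH2:7].C1CC1[C:9](C1CC1)=[CH2:2]`

One class holds both reactions shown: taken from left to right as drawn, either one is a [2+2] cycloreversion of a cyclobutanone to a ketene and an alkene.

Common to the fluoro member and the cyclopropyl member is the four-membered ring on the left-hand side, made up of C8, C7, C9 and C2: the carbonyl carbon C8 is bonded to the methylene carbons C7 and C2, and C9 is bonded to the same two methylene carbons. Each right-hand side holds two separate molecules: ketene, a chain of oxygen, C8 and C7, and an alkene built on C9 and C2. The bonds C7-C9 and C2-C8 are lost on the right-hand side. C7-C8 rises to a double bond, and C9-C2 rises to a double bond. The one group that is changed is the pair of substituents on C9: two fluorine atoms in the fluoro member, two cyclopropyl rings in the cyclopropyl member. On the left-hand side this pair stands directly on a ring atom whose bonds change. On the right-hand side it stands on the same atom, now an end of the alkene double bond, in the molecule separate from the ketene.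

Lower means more negative or less positive, and a lower member is named only where the two differ by more than 1.0 kcal/mol; one definition serves both members: right-hand side less left-hand side, taken between the separate, relaxed molecules of the two sides; the four numbers rest on the structures optimised at B3LYP-D3(BJ)/def2-SVP; what is compared throughout is the electronic reaction energy in the gas phase.

The fluoro member's reaction energy at M06-2X/def2-TZVP amounts to 27.9 kcal/mol, the cyclopropyl member's to 23.0 kcal/mol; the cyclopropyl member's reaction energy is the lower of the two, by 4.9 kcal/mol.

At ωB97M-V/def2-TZVP, 30.4 kcal/mol is computed as the reaction energy of the fluoro member, 25.7 kcal/mol as that of the cyclopropyl member; the difference comes to 4.7 kcal/mol, and the lower value belongs to the cyclopropyl member.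

The difference, the cyclopropyl member's reaction energy less the fluoro member's, is itself a reaction energy: that of a formal exchange, the cyclopropyl member's reaction run forwards and the fluoro member's run backwards.

Between M06-2X/def2-TZVP and ωB97M-V/def2-TZVP the shifts in reaction energy are +2.5 kcal/mol for the fluoro member, +2.7 kcal/mol for the cyclopropyl member; the difference reads -4.9 kcal/mol at M06-2X/def2-TZVP and -4.7 kcal/mol at ωB97M-V/def2-TZVP and so changes by 0.2 kcal/mol.

The count for this class covers 49 pairs built from 48 reactions: by size, reaction energies shift by 2.3 kcal/mol in the median and differences change by 0.3 kcal/mol; eight in ten differences change by no more than 0.5 kcal/mol; 37 pairs can be ranked at M06-2X/def2-TZVP, and at ωB97M-V/def2-TZVP the ranking is unchanged in 36, reversed in none and lost, as too close, in 1; this pair was itself counted.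

Given a further pair from this class, carry the difference at M06-2X/def2-TZVP over unchanged; eight times out of ten the difference at ωB97M-V/def2-TZVP lies within 0.5 kcal/mol of that; in 36 of the 37 ranked pairs the lower member stays the same; single reaction energies are shifted at least twice as much, 2.3 kcal/mol against 0.3 kcal/mol in the median; agreement between the two settings is counted; the accuracy of either level is a separate matter.

In this pair the difference changes by 0.2 kcal/mol, within the rule's 0.5 kcal/mol; the ranking is the same both times: the cyclopropyl member lies lower at M06-2X/def2-TZVP and at ωB97M-V/def2-TZVP.

How often such an estimate holds was counted on some computed cases of the class; for further cases it may hold less often.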